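The bonds at stake in `C[C:5]1=[C:2](c2cccc(F)c2)[N:1](C)[C:8](=[O:7])[C:4]1=O>>C[C:5](/[C:2](c1cccc(F)c1)=[N:1]/C)=[C:4]=O.[C-:8]#[O+:7]` are N1-C8 and C8-C4: both break, and no new bond forms anywhere. Start with what the drawing of the reactant shows. `C[C:5]1=[C:2](c2cccc(F)c2)[N:1](C)[C:8](=[O:7])[C:4]1=O` is a five-membered ring, and walking round it gives N1, C2, C5, C4 and C8. N1 carries a methyl group and is joined to C2 and to the carbonyl carbon C8, so N1-C8 is an amide bond. C8 bears O7 and is joined to C4. C4 bears a carbonyl oxygen of its own, so the ring holds two carbonyl groups on neighbouring carbons. C5 carries the other methyl group, C2 carries the meta-fluorophenyl ring, and C5-C2 is the double bond of the ring.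

With N1-C8 and C8-C4 broken, the ring is gone and C8 leaves with O7 as a small molecule of its own, carbon monoxide, `[C-:8]#[O+:7]`. In it C8-O7 ends as a triple bond, with a formal charge on each of its two atoms. One molecule goes in and two come out.

The rest is the open chain `C/[N:1]=[C:2](/[C:5](C)=[C:4]=O)c1cccc(F)c1`. N1 and C4 have each lost a bonding neighbour, and the drawn product settles this along the chain of atoms between them. N1-C2 rises to a double bond, C5-C2 drops to a single bond and C4-C5 rises to a double bond. C4 is then the central carbon of a ketene, with double bonds to C5 and to its oxygen. N1 is an imine nitrogen that keeps its methyl group. The aryl ring on C2 and the methyl group on C5 stay where they were as drawn.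

How high is the saddle point on the way from the ring to these two molecules?

Energies are electronic, at B3LYP-D3(BJ)/def2-SVP; the barrier is counted from the minimum at the reactant end of the path; each number in a solvent rests on single points at the gas-phase geometries and is set against the gas phase; 0.5 kcal/mol or less counts as about the same. The calculation finds for this step a barrier of 50.3 kcal/mol in the gas phase. Acetonitrile raises the barrier by 5.0 kcal/mol in the conductor-like model and raises it by 6.7 kcal/mol in SMD. Toluene raises the barrier by 2.7 kcal/mol in the conductor-like model and raises it by 4.5 kcal/mol in SMD. Of the two solvents in the conductor-like model, acetonitrile gives the higher barrier, by 2.3 kcal/mol. The charges are IAO charges. The labelled atoms are the ring atoms of the reactant, N1, C2, C5, C4 and C8, plus the carbonyl oxygen O7 on C8; N1-C8 and C8-C4 break, N1-C2 and C4-C5 rise to double bonds, C5-C2 drops to a single bond and C8-O7 ends as a triple bond. At the transition state the labelled atoms bear about as much charge, signs aside, as at the reactant end of the path. Of every 100 steps computed alike whose labelled atoms bear about as much charge, signs aside, at the transition state, acetonitrile in the conductor-like model lowers the barrier in 46, leaves it about the same in 36 and raises it in 18: this step is one of the 18 with the higher barrier; in SMD acetonitrile raises this step's barrier.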